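I start with what the drawing gives me. One partner is `C[NH:2]C`. Its nitrogen N2 carries two methyl groups and the hydrogen H2. The other partner is `N/[N:5]=[N:9]\O`. Here N5 and N9 are joined by a double bond. N5 carries an amino group. N9 carries a hydroxyl group. The product is `CN(C)N(N)NO`.

Now the bookkeeping. N2-N5 forms. H2-N9 forms. N2-H2 breaks. The double bond N9-N5 drops to a single bond. The reacting atoms N2, H2, N9 and N5 close a ring of four atoms at the transition state. I commit to that list and move on.

What would one expect from the structures alone? The forecaster reasoned that a single cyclic saddle point should carry all the changes, so the path would run in one stage. It reasoned that the angles at the migrating hydrogen would be awkward and should make the barrier costly. The forecaster thought that the substituents on the double bond and a good nucleophile would soften that cost again. On the sequence, the forecaster reasoned that the attack of N2 on N5 would come first and would build negative charge on N9. Only then, it reasoned, would N9 be basic enough to pull H2 across. The forecaster concluded that the saddle point should therefore be late.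

Now I walk the path. I need conventions. For the energies, the level is B3LYP-D3(BJ)/def2-SVP in the gas phase and the energies are given in electronic energy, unless something else is named; a barrier is counted from the complex of the two partners. For the bonds, by bond order is meant the Wiberg bond order in the IAO basis, by charge the IAO charge.

How many stages does the path have? The blind forecast that the path would run in one stage holds: the path runs in one stage.

Where is the top? In the calculation, the transition state comes at 29% of the stretch of the path in which the bonds change. I look at the ring there, at where H2 stands between its two nitrogens and at the distance from N2 to N5: 29% into the stretch of the path in which the bonds change, the electronic energy at B3LYP-D3(BJ)/def2-SVP in the gas phase stands at 68.8 kcal/mol above the complex of the two partners; H2-N9 is 1.16 Å long (bond order 0.58), N2-N5 is 2.17 Å long (0.41), N2-H2 is 1.51 Å long (0.31). Two comparisons belong to this spot. At the transition state, H2-N9 is further along than N2-N5. Likewise, at the transition state, N2-H2 is further along than N2-N5.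

What does that say about the character of the saddle point? On its position, the blind forecast that the transition state would be late does not hold: judged by how far the bond changes have come, the transition state is central.

Next, the height. The climb comes out as a barrier of 68.8 kcal/mol in electronic energy above the complex of the two partners at B3LYP-D3(BJ)/def2-SVP in the gas phase. A second level on the same geometry yields a barrier of 76.3 kcal/mol in electronic energy above the complex of the two partners at ωB97M-V/def2-TZVP//B3LYP-D3(BJ)/def2-SVP in the gas phase. Regarding the height, the blind forecast of 32.0 kcal/mol for the barrier in electronic energy above the complex of the two partners at B3LYP-D3(BJ)/def2-SVP in the gas phase came out 36.8 kcal/mol too low.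

Do the bonds change one after the other? I check each halfway mark. N2-H2 reaches half of its change at 25% of the stretch of the path in which the bonds change. H2-N9 reaches half of its change at 25% of that stretch. N2-N5 reaches half of its change at 35% of that stretch. As to the sequence, the blind forecast that N2-N5 would change before H2-N9 along the path has the numbers leaning against it: they put H2-N9 ahead, though not by enough on every measure for a firm call.

One place is left, the product end of the stretch. There I want to see the new nitrogen-nitrogen contact and the hydrogen on N9: 100% into the stretch of the path in which the bonds change, the electronic energy at B3LYP-D3(BJ)/def2-SVP in the gas phase stands at 43.6 kcal/mol above the complex of the two partners; H2-N9 is 1.03 Å long (bond order 0.88), N2-N5 is 1.62 Å long (0.84), N2-H2 is 2.23 Å long (0.02).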